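`C[Si](C)(C)O[C@@H:5]1[CH:3]=[CH:6][C:9]1=O>>C[Si](C)(C)O/[CH:5]=[CH:3]\[CH:6]=[C:9]=O`

`O=[C:9]1[CH:6]=[CH:3][C@H:5]1Cc1ccccc1>>O=[C:9]=[CH:6]/[CH:3]=[CH:5]\Cc1ccccc1`

Each of the two reactions drawn here, read from left to right, is an electrocyclic ring opening of a cyclobutenone to a vinylketene.

What stays the same in both reactions is the ring. The starting materials of the trimethylsiloxy member and the benzyl member are each a four-membered carbon ring carrying a ketone and one carbon-carbon double bond. Going round the ring, C9 is the ketone carbon, C6 and C3 are the two alkene carbons, each with one hydrogen, and C5 is the saturated carbon that closes the ring back to C9. In both reactions one bond breaks: C9-C5, the ring bond between the ketone carbon and the saturated carbon. No bond forms between atoms that were apart. C3-C5 rises to a double bond, C6-C3 drops to a single bond, and C9-C6 rises to a double bond.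

The one group that is changed sits on C5, directly on an atom of the breaking bond. In the trimethylsiloxy member, C5 carries an oxygen bonded to a silicon with three methyl groups. In the benzyl member, C5 carries a methylene linked to a phenyl ring. Each product is an open-chain vinylketene: C9 is the ketene carbon, double-bonded to its oxygen and to C6, and the chain runs through C3 to C5, now an alkene carbon still carrying its group.

The two barriers have one kind of zero: the reactant at its lowest located minimum; no lower barrier is named where the two lie within 1.0 kcal/mol; electronic energy and the gas phase hold for every barrier here; one set of geometries, from B3LYP-D3(BJ)/def2-SVP, serves both levels.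

At M06-2X/def2-TZVP, the trimethylsiloxy member has a barrier of 36.7 kcal/mol and the benzyl member one of 31.2 kcal/mol: the two lie 5.5 kcal/mol apart, and the benzyl member has the lower barrier.

At ωB97M-V/def2-TZVP the calculation gives 37.8 kcal/mol for the trimethylsiloxy member and 32.0 kcal/mol for the benzyl member: the two lie 5.8 kcal/mol apart, and the benzyl member has the lower barrier.

With the change of level the trimethylsiloxy member's barrier moves by +1.1 kcal/mol and the benzyl member's by +0.8 kcal/mol; taken as the benzyl member's barrier less the trimethylsiloxy member's, the gap is -5.5 kcal/mol at M06-2X/def2-TZVP and -5.8 kcal/mol at ωB97M-V/def2-TZVP, a move of 0.3 kcal/mol.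

For the 350 pairs counted in this class, which 307 reactions make up, the same change of level moves a barrier by 0.8 kcal/mol in the median and a pair's gap by 0.2 kcal/mol, sizes without sign; eight of ten gaps move by 0.4 kcal/mol or less; counted over the 223 pairs whose gap is called at M06-2X/def2-TZVP: the same order at ωB97M-V/def2-TZVP in 205, the other order in none, too close to call in 18; this pair is among those counted.

As for a further pair of this class, the gap at M06-2X/def2-TZVP stands for the gap at ωB97M-V/def2-TZVP, give or take 0.4 kcal/mol in eight cases of ten; against a gap's 0.2 kcal/mol, a barrier's own median move is 0.8 kcal/mol: twice as much or more; these numbers are on the change of level alone, not on how true either level is.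

This pair's own move of the gap, 0.3 kcal/mol, lies within the 0.4 kcal/mol of eight in ten; the benzyl member has the lower barrier at M06-2X/def2-TZVP and at ωB97M-V/def2-TZVP alike: the order holds.

How often such an estimate holds was counted on some computed cases of the class; for further cases it may hold less often.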